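Question: which atoms and bonds change between the two sides of this step, and what does the calculation give for it? The step as drawn is `COC(OC)/[C:3](=[CH:9]/[N-:7][N+:6]#[C:5]C)[CH3:10]>>COC(OC)[C:3](/[CH:9]=[N:7]\[N:6]=[CH:5]\C)=[CH2:10]`. The reacting atoms are C10, C5 and the hydrogen H10. C10 is the carbon of a methyl group on C3, and H10 is one of its three hydrogens. C5 carries a methyl group of its own and is triple-bonded to N6. C3 also bears the dimethoxymethyl group. The step drawn here, read from left to right, is a [1,6] shift of hydrogen from a methyl group, cis to the dipole on the far carbon of the vinyl group, to the nitrile carbon of an N-vinyl nitrile imine, giving an azine. This shift is one of two rival steps of this nitrile imine, and this calculation does not show it to beat the other, ring closure to a 4H-pyrazole. The reactant `C[C:5]#[N+:6][N-:7]/[CH:9]=[C:3](\[CH3:10])C(OC)OC` is a neutral molecule with two formal charges on adjacent atoms, plus on N6 and minus on N7. Its vinyl group is made up of C9 and C3, with C9 on N7. The product `[CH2:10]=[C:3](/[CH:9]=[N:7]\[N:6]=[CH:5]\C)C(OC)OC` is the azine, and it has no formal charge on any atom. H10-C5 is the new bond on the product side, and H10-C10 is gone. C10-C3 rises to a double bond, which makes C10 a methylene end. C3-C9 drops to a single bond, and C9-N7 rises to a double bond. N6-C5, a triple bond as drawn in the reactant, is a double bond as drawn in the product. The geometries, the harmonic frequencies and the energies all come from one level, B3LYP-D3(BJ)/def2-SVP in the gas phase; for both reaction energies the reactant side's energy is taken off the product side's: a difference between the reactant and the product, each at its lowest located minimum; the class is one in which one molecule becomes another; free energies are for ideal gases at 298.15 K, each species at 1 atm; the entropy term of a correction is minus that temperature times the change of entropy, so a loss of entropy gives it a plus sign. The electronic reaction energy of this step, -19.6 kcal/mol, becomes -16.9 kcal/mol in free energy: the correction amounts to +2.7 kcal/mol. The correction splits into +0.4 kcal/mol from zero-point energy and thermal enthalpy and +2.3 kcal/mol from the entropy term. Across all classes, over 17,607 computed steps in which one molecule becomes another (none larger than 26 non-hydrogen atoms), the corrections have their median at +0.1 kcal/mol; -1.6 kcal/mol to +3.1 kcal/mol holds four in five; without a class to go by, the rule by the count of molecules gives the estimate: the electronic reaction energy itself, with a margin of 3.0 kcal/mol. Taken by itself, this class has 99 counted steps with a median correction of +1.4 kcal/mol, and +0.6 kcal/mol to +2.5 kcal/mol holds four in five; this step's own correction lies over that range. On a further step of the class the estimate of the reaction energy in free energy is its electronic reaction energy plus 1.4 kcal/mol, with a margin of 1.1 kcal/mol, and at least four in five of the counted corrections lie that near the median; it is the correction's spread that the margin measures: how accurate the reaction energy is at this level is another matter; this class's margin exceeds half of its median correction (1.1 kcal/mol against 1.4 kcal/mol): four in five counted steps are corrected the same way, by anything from +0.6 kcal/mol to +2.5 kcal/mol, so the class's rule gives the sign rather than the amount. Worked on this step, the rule by the count of molecules keeps -19.6 kcal/mol; the calculation has -16.9 kcal/mol; the two lie 2.7 kcal/mol apart, inside the count's margin of 3.0 kcal/mol. The class's rule, worked likewise: -19.6 kcal/mol plus 1.4 kcal/mol gives -18.2 kcal/mol, and that lies 1.3 kcal/mol from the computed -16.9 kcal/mol, outside the class's margin of 1.1 kcal/mol; here the class's rule comes nearer.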